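Which groups sit on the reacting atoms of `C[CH:7]=[O:5].[H]/N=[C:4](/C)[CH:9]=C>>[H]/N=[C:4](/C)[O:5][C@H:7](C)[CH:9]=C`? In acetaldehyde, `C[CH:7]=[O:5]`, C7 carries a methyl group and a hydrogen and is double-bonded to O5. In the partner `[H]/N=[C:4](/C)[CH:9]=C`, C4 carries a methyl group and is double-bonded to an imine nitrogen that bears a hydrogen. C4 is also single-bonded to C9, the inner carbon of a vinyl group; C9 carries one hydrogen and is double-bonded to a methylene end.

A class here gathers steps in which the same bonds change; in this step a carbon-carbon bond forms, a carbon-oxygen bond forms, a carbon-carbon bond breaks and a carbon-oxygen double bond becomes a single bond; its fellow members are steps that start from two molecules, from a public data set, recomputed here. The class takes in which changing bonds share an atom and leaves out all else in a structure; in size the members go up to 10 non-hydrogen atoms.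

Which bonds change between these atoms? Two bonds form and one breaks. C4-C9 breaks, which detaches the vinyl group from C4. C9-C7 forms, which attaches that group to C7. C4-O5 forms, which joins the carbonyl oxygen to the imine carbon. C7-O5 drops to a single bond.

What shape do the reacting atoms take at the saddle point? There C4, O5, C7 and C9 make up a ring of four atoms, and each of the four changing bonds is an edge of it.

What is new in the product `[H]/N=[C:4](/C)[O:5][C@H:7](C)[CH:9]=C`? One molecule stands in place of two, and it holds no carbonyl group. O5 now links C4 and C7, each by a single bond. C4 bears O5 where it bore C9, and C7, now bearing the vinyl group through C9, is drawn as a stereocentre.

One level throughout, B3LYP-D3(BJ)/def2-SVP, geometries and harmonic frequencies included; 298.15 K, ideal gases at 1 atm each; in this class two molecules meet at the saddle point; each barrier is taken from the separated molecules. To reach a free energy of activation the electronic barrier is corrected for zero-point energy, for thermal enthalpy and, through minus the temperature times its change, for entropy. This step's barrier is 76.3 kcal/mol in electronic energy and 88.6 kcal/mol in free energy: a correction of +12.3 kcal/mol. The entropy term alone comes to +13.5 kcal/mol: at the saddle point two molecules move as one unit, and free motion has turned into vibration. In the 72 steps counted for this class the median correction is +13.2 kcal/mol, four in five from +11.1 kcal/mol to +15.2 kcal/mol; this step's correction lies inside that range. With 13.2 kcal/mol added, the electronic barrier met the barrier in free energy within 2.1 kcal/mol in at least four of five counted steps; the same serves for a further step of the class. Tried on this step: 76.3 kcal/mol and 13.2 kcal/mol add up to 89.5 kcal/mol; the calculation gives 88.6 kcal/mol: 0.9 kcal/mol off, inside the margin.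

How often such an estimate holds was counted on some computed cases of the class; for further cases it may hold less often.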